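`C/C(C1OCCO1)=[C:9]1\[CH2:8][C:2](=O)[O:3]1`

On the alkene carbon next to C9 sit a methyl group and a dioxolane ring, attached through its carbon between the two oxygens, in the step `C/C(C1OCCO1)=[C:9]1\[CH2:8][C:2](=O)[O:3]1>>CC(C1OCCO1)=[C:9]=[CH2:8].O=[C:2]=[O:3]`. The step drawn here, read from left to right, is a loss of carbon dioxide from a 4-alkylidene beta-lactone to an allene. The reactant `C/C(=[C:9]1\[CH2:8][C:2](=O)[O:3]1)C1OCCO1` is a single molecule built on a four-membered ring of three carbons and one oxygen. C9 is the ring carbon that bears the double bond to the alkene carbon, C8 is a methylene group, C2 is the carbonyl carbon of the lactone, and O3 is the ring oxygen that links C2 to C9. The product side holds two molecules. One is the allene `[CH2:8]=[C:9]=C(C)C1OCCO1`, with C8 as its terminal methylene and C9 as its middle carbon. The other is carbon dioxide, `O=[C:2]=[O:3]`, made up of C2, O3 and the carbonyl oxygen of the lactone. Two bonds of the ring break: C8-C2 and O3-C9. No pair of atoms that stands apart on the left is joined on the right. The ring atoms part into two pairs, C8 with C9 in the allene and C2 with O3 in carbon dioxide. C8-C9, a single bond in the ring, rises to a double bond. C2-O3, also single in the ring, rises to a double bond. The class is one in which one molecule becomes two; the geometries, the harmonic frequencies and the energies all come from one level, B3LYP-D3(BJ)/def2-SVP in the gas phase; both reaction energies are taken between the separate, relaxed molecules of the two sides, the reactant side's energy being taken off the product side's. For this step the calculation gives a reaction energy of 2.0 kcal/mol in electronic energy and of -1.1 kcal/mol with zero-point energy: its correction is -3.1 kcal/mol. The correction is a change in zero-point energy, the energy that every vibration keeps even at absolute zero: one molecule ends as two, so some vibrations have turned into free motion, and the product side holds less zero-point energy. Leaving the class aside and counting all 8,144 computed steps in which one molecule becomes two, none larger than 24 non-hydrogen atoms, the corrections centre on a median of -3.8 kcal/mol, with four in five between -5.0 kcal/mol and -2.4 kcal/mol; without a class to go by, the estimate is the electronic reaction energy less 3.8 kcal/mol, give or take 1.4 kcal/mol. For the 60 steps counted in this class alone the correction has a median of -3.1 kcal/mol and spans -3.3 kcal/mol to -2.9 kcal/mol in four cases of five; this step's own correction lies inside that range. The finer rule puts the reaction energy with zero-point energy of a further step of the class at its electronic reaction energy less 3.1 kcal/mol, margin 0.2 kcal/mol, as far as that range reaches from the median; it is the correction's spread that the margin measures: how accurate the reaction energy is at this level is another matter. For this step the count of molecules alone leads to -1.8 kcal/mol, the calculation to -1.1 kcal/mol: a gap of 0.7 kcal/mol, inside the count's margin of 1.4 kcal/mol. With the class's median, 2.0 kcal/mol less 3.1 kcal/mol, the estimate for this step, -1.1 kcal/mol, meets the computed value to the tenth; of the two the class's rule lands nearer.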